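Student: How high is the barrier of this step, and how far does that number differ from one level of theory to another?

Tutor: Start with the bonds in `C[C:8](/[CH:11]=[CH:9]\[CH:5]=[C:4](\CC#N)[CH:7]=[CH2:1])=[CH2:6]>>C/[C:8]1=[CH:11]/[CH:9]=[CH:5]\[C:4](CC#N)=[CH:7]/[CH2:1][CH2:6]1`. One bond has to be made, C1-C6, between the two methylene ends of the chain, and no pair of atoms is parted altogether. Along the chain the double bonds change places. Each of C1-C7, C4-C5, C9-C11 and C8-C6 drops to a single bond. Each of C7-C4, C5-C9 and C11-C8 rises to a double bond. C8 carries a methyl group and C4 the cyanomethyl group, and the product as drawn is an eight-membered ring. The step drawn here, read from left to right, is an 8 pi electrocyclic ring closure of an octatetraene. The barrier is counted from the lowest conformer of the tetraene; the reactant end of the computed path is a coiled form of the chain that lies above that conformer, so a height counted from that end is smaller and is not the barrier of the reaction.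

Three things are open, then. How high does the saddle point stand? What does each further level do to that height? And what does the reaction energy come to at each level?

The saddle point and the minima on both sides were optimised at B3LYP-D3(BJ)/def2-SVP, and every other level is a single point on those geometries. Before any energy, the convention: here the level is B3LYP-D3(BJ)/def2-SVP in the gas phase, energies are told in electronic energy and a barrier is measured from the reactant at its lowest located minimum, save where something else is named.

Take the shifts one at a time, beginning with the level that keeps the functional of the geometry. With B3LYP-D3(BJ)/def2-SVP as the reference, B3LYP-D3(BJ)/def2-TZVP//B3LYP-D3(BJ)/def2-SVP moves the barrier, counted from the reactant at its lowest located minimum, by no more than 0.6 kcal/mol, in electronic energy in the gas phase: the two values count as about the same. The next level shares its basis set with that one: with B3LYP-D3(BJ)/def2-SVP as the reference, PBE0-D3(BJ)/def2-TZVP//B3LYP-D3(BJ)/def2-SVP moves the barrier, counted from the reactant at its lowest located minimum, by no more than 0.2 kcal/mol, in electronic energy in the gas phase: the two values count as about the same. A third level uses this basis set as well: with B3LYP-D3(BJ)/def2-SVP as the reference, ωB97M-V/def2-TZVP//B3LYP-D3(BJ)/def2-SVP gives a barrier, counted from the reactant at its lowest located minimum, that is 3.2 kcal/mol higher, in electronic energy in the gas phase. The remaining two levels share a basis set of their own. For the first of them, with B3LYP-D3(BJ)/def2-SVP as the reference, M06-2X/6-311+G(d,p)//B3LYP-D3(BJ)/def2-SVP gives a barrier, counted from the reactant at its lowest located minimum, that is 1.8 kcal/mol higher, in electronic energy in the gas phase. For the second, with B3LYP-D3(BJ)/def2-SVP as the reference, ωB97X-D/6-311+G(d,p)//B3LYP-D3(BJ)/def2-SVP gives a barrier, counted from the reactant at its lowest located minimum, that is 1.8 kcal/mol higher, in electronic energy in the gas phase.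

Now the heights themselves, in the same order, beginning with the level of the geometry. The closure of the ring starts from a barrier of 12.8 kcal/mol above the reactant at its lowest located minimum, in electronic energy at B3LYP-D3(BJ)/def2-SVP in the gas phase. Beside it stands a barrier of 13.4 kcal/mol above the reactant at its lowest located minimum, in electronic energy at B3LYP-D3(BJ)/def2-TZVP//B3LYP-D3(BJ)/def2-SVP in the gas phase. The next value is a barrier of 12.6 kcal/mol above the reactant at its lowest located minimum, in electronic energy at PBE0-D3(BJ)/def2-TZVP//B3LYP-D3(BJ)/def2-SVP in the gas phase. Then comes a barrier of 16.0 kcal/mol above the reactant at its lowest located minimum, in electronic energy at ωB97M-V/def2-TZVP//B3LYP-D3(BJ)/def2-SVP in the gas phase. The calculation also yields a barrier of 14.6 kcal/mol above the reactant at its lowest located minimum, in electronic energy at M06-2X/6-311+G(d,p)//B3LYP-D3(BJ)/def2-SVP in the gas phase. The series closes with a barrier of 14.6 kcal/mol above the reactant at its lowest located minimum, in electronic energy at ωB97X-D/6-311+G(d,p)//B3LYP-D3(BJ)/def2-SVP in the gas phase.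

That leaves the third question, which concerns the two ends of the step and leaves the saddle point aside. Again the order of levels stays as it was. The series opens with a reaction energy that comes to -13.4 kcal/mol between the reactant and the product, each at its lowest located minimum, in electronic energy at B3LYP-D3(BJ)/def2-SVP in the gas phase. Beside it stands a reaction energy that comes to -10.7 kcal/mol between the reactant and the product, each at its lowest located minimum, in electronic energy at B3LYP-D3(BJ)/def2-TZVP//B3LYP-D3(BJ)/def2-SVP in the gas phase. The next value is a reaction energy that comes to -16.5 kcal/mol between the reactant and the product, each at its lowest located minimum, in electronic energy at PBE0-D3(BJ)/def2-TZVP//B3LYP-D3(BJ)/def2-SVP in the gas phase. Then comes a reaction energy that comes to -17.1 kcal/mol between the reactant and the product, each at its lowest located minimum, in electronic energy at ωB97M-V/def2-TZVP//B3LYP-D3(BJ)/def2-SVP in the gas phase. The calculation also yields a reaction energy that comes to -16.4 kcal/mol between the reactant and the product, each at its lowest located minimum, in electronic energy at M06-2X/6-311+G(d,p)//B3LYP-D3(BJ)/def2-SVP in the gas phase. Finally there is a reaction energy that comes to -17.9 kcal/mol between the reactant and the product, each at its lowest located minimum, in electronic energy at ωB97X-D/6-311+G(d,p)//B3LYP-D3(BJ)/def2-SVP in the gas phase.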